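A forecaster working on this case could see the structures and the bonds that change, along with the level and the medium; it could see no number of the calculation. The step is drawn as `COC(=O)[C:1]1=[CH:11][C@H:8]2[O:10][C:3](=O)[C@@H:9]1[C:7](C)=[C:2]2C>>COC(=O)[c:1]1[cH:11][cH:8][c:2](C)[c:7](C)[cH:9]1.O=[C:3]=[O:10]`. The step drawn here, read from left to right, is a retro-Diels-Alder loss of carbon dioxide from the bicyclic adduct of a 2-pyrone and an alkyne.

In the reactant, a ring of six carbons runs C1, C11, C8, C2, C7, C9. It holds double bonds at C1-C11 and C7-C2, an ester group on C1 and methyl groups on C2 and C7. A bridge of two atoms spans C8 and C9: O10 is bonded to C8, C3 is bonded to C9, and C3 carries the second oxygen as a carbonyl. Two bonds break, C9-C3 and C8-O10. C3 leaves with both oxygens as carbon dioxide, and the six carbons remain as a benzene ring.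

The forecaster reasoned that the new benzene ring and the stable small molecule would carry the step strongly downhill. The forecaster concluded that the transition state should be early, since so exergonic a step should reach it before the bonds had stretched more than moderately. The forecaster judged C8-O10 to be the weaker of the two breaking bonds. C9-C3 was expected to stretch less than C8-O10 at the transition state. The forecaster assumed a barrier in the range of thermal extrusions of carbon dioxide from such bicyclic lactones.

Now the geometry. The reactant end has C9-C3 measuring 1.54 Å at the reactant end of the path and C8-O10 measuring 1.46 Å. The optimised transition state has C9-C3 measuring 1.73 Å at the transition state. The forecast of 2.02 Å for C9-C3 was 0.29 Å too long. For the carbon-oxygen bond, the same structure gives C8-O10 measuring 1.95 Å. The forecast of 2.15 Å for C8-O10 was 0.20 Å too long.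

How far have the bonds come? Charges are IAO charges and bond orders are Wiberg bond orders in the IAO basis, at B3LYP-D3(BJ)/def2-SVP. The bond order of C8-O10 at the transition state, 0.43, is smaller than that of C9-C3, 0.66. Among the ring carbons, the same structure has C1-C11 with a bond order of 1.63 at the transition state and C7-C2 with a bond order of 1.61. Next to them stand C11-C8 with a bond order of 1.18 and C8-C2 with a bond order of 1.17. At C9 the calculation has C9-C1 with a bond order of 1.09 and C9-C7 with a bond order of 1.07. In the departing fragment there is O10-C3 with a bond order of 1.40. C9-C3 has covered 27% of the way to its product bond order, and C8-O10 has covered 52% of the way to its product bond order. The two breaking bonds have made 40% of their change in bond order on average. The path runs in one stage. The blind forecast that the transition state would be early holds: this is an early transition state.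

That leaves the height of the climb. Barriers are counted from the minimum at the reactant end of the path; unless something else is named they are given in electronic energy, in the gas phase, at ωB97X-D/def2-TZVP//B3LYP-D3(BJ)/def2-SVP. Overall, the step comes with a reaction energy of -49.7 kcal/mol in electronic energy between the minima at the two ends of the path at ωB97X-D/def2-TZVP//B3LYP-D3(BJ)/def2-SVP in the gas phase. Keeping the structures of the saddle point and of the minima on both sides as B3LYP-D3(BJ)/def2-SVP gave them, the barrier in electronic energy above the minimum at the reactant end of the path in the gas phase is 16.1 kcal/mol at B3LYP-D3(BJ)/def2-SVP, 21.4 kcal/mol at M06-2X/6-311+G(d,p), 19.7 kcal/mol at ωB97X-D/6-311+G(d,p), 21.7 kcal/mol at ωB97X-D/def2-SVP and 20.1 kcal/mol at ωB97X-D/def2-TZVP. The blind forecast of 27.0 kcal/mol for the barrier in electronic energy above the minimum at the reactant end of the path at ωB97X-D/def2-TZVP//B3LYP-D3(BJ)/def2-SVP in the gas phase was 6.9 kcal/mol too high.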